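`C[C:5](/[C:6](N)=[N:1]/N)=[CH:9]\N`

One bond has to be made here, C9-N1, and it closes a ring of four atoms: N1, C6, C5 and C9. Along with it the drawn double bonds move round the chain. C5-C9 drops to a single bond, C6-C5 rises to a double bond, and C6-N1 drops to a single bond. Nothing is cut off and nothing leaves. The open chain simply folds its two ends onto each other.

The methyl member starts from `C[C:5](/[C:6](N)=[N:1]/N)=[CH:9]\N` and ends at `C[C:5]1=[C:6](N)[N:1](N)[CH:9]1N`. The amino member starts from `N/[N:1]=[C:6](N)/[C:5](N)=[CH:9]/N` and ends at `N[N:1]1[C:6](N)=[C:5](N)[CH:9]1N`. The one change is the group on C5, a methyl group in one case and an amino group in the other. C5 is itself one of the four ring atoms. It takes part in two of the bonds that change, and it is the direct neighbour of C9, the carbon that receives the new bond. All the other amino groups, on C9, C6 and N1, are the same in both.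

What does this swap do to the height of the climb? Does it show at C9, next door to the changed group, or at N1 across the ring? And where does each ring closure end in energy?

For the energies, the level is ωB97M-V/def2-TZVP//B3LYP-D3(BJ)/def2-SVP in the gas phase and the energies are given in electronic energy, unless something else is named; a barrier is counted from the minimum at the reactant end of the path. The calculation finds that from the methyl member to the amino member the barrier in electronic energy above the minimum at the reactant end of the path at ωB97M-V/def2-TZVP//B3LYP-D3(BJ)/def2-SVP in the gas phase goes up by 3.9 kcal/mol, from 34.4 kcal/mol to 38.3 kcal/mol.

Now to the two saddle points, starting with the new bond and its two ends. For what comes next, the bond orders are of Wiberg's kind, in the IAO basis and the charges are IAO charges, at B3LYP-D3(BJ)/def2-SVP. According to the calculation, the two members are about the same in the C9-N1 distance and the charge on N1, all at the transition state. That covers the nitrogen end and the gap still to be closed. The carbon end, C9, is the atom beside the changed group, and there the calculation finds that the charge on C9 at the transition state of the amino member, 0.05 e, is more negative than that at the transition state of the methyl member, 0.08 e.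

How far along the path does the saddle point lie in each case? By the calculation, the transition state is central in both members.

The products are four-membered rings that carry the same groups as the chains they came from, and the question of where the step ends is still open. The calculation finds that the reaction energy in electronic energy between the minima at the two ends of the path at ωB97M-V/def2-TZVP//B3LYP-D3(BJ)/def2-SVP in the gas phase for the amino member, 24.8 kcal/mol, is higher than that for the methyl member, 20.9 kcal/mol.

The geometries come from their own level of theory, and the climb can be read there too. For the chain with the methyl group on C5 the calculation gives a barrier of 33.7 kcal/mol in electronic energy above the minimum at the reactant end of the path at B3LYP-D3(BJ)/def2-SVP in the gas phase for the methyl member. For the chain with the amino group on C5 it gives a barrier of 38.1 kcal/mol in electronic energy above the minimum at the reactant end of the path at B3LYP-D3(BJ)/def2-SVP in the gas phase for the amino member.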